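`F[C:9]([CH:4]=[CH2:8])=[CH2:2].CNC(=O)[CH:1]=[CH2:6]>>CNC(=O)[C@@H:1]1[CH2:8][CH:4]=[C:9](F)[CH2:2][CH2:6]1`

`Br[C:9]([CH:4]=[CH2:8])=[CH2:2].CNC(=O)[CH:1]=[CH2:6]>>CNC(=O)[C@@H:1]1[CH2:8][CH:4]=[C:9](Br)[CH2:2][CH2:6]1`

Each of the two reactions drawn here, read from left to right, is a Diels-Alder reaction.

One atom separates the two drawings: the fluorine on C9 of the fluoro member is a bromine on C9 of the bromo member. The diene in each member is a four-carbon chain running C2, C9, C4, C8, with double bonds between the outer pairs and the halogen on the inner carbon C9. Its partner, the same molecule in both members, is an acrylamide: a vinyl unit, C1 and C6, with a methylcarbamoyl group on C1. Two bonds form, C8-C1 and C2-C6, and no atom leaves either molecule. In the same step, C9-C2, C8-C4 and C1-C6 each drop to a single bond, and C4-C9 rises to a double bond. The changed group sits on C9, an atom that takes on no new bond partner, directly next to C2, which does. Each product is a cyclohexene, a six-membered carbon ring of C1, C8, C4, C9, C2 and C6 with its one double bond at C4-C9. The halogen remains on C9, and the methylcarbamoyl group remains on C1, across the ring from C9.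

At 1.0 kcal/mol or less a gap counts as too close to call; either member's barrier starts from the separated molecules; the barriers are told in electronic energy, in the gas phase; both levels are asked on one set of geometries, optimised at B3LYP-D3(BJ)/def2-SVP. The members are compared by their endo transition states, and the exo ones are left out.

The fluoro member comes to a barrier of 12.2 kcal/mol at B3LYP-D3(BJ)/def2-SVP, the bromo member to one of 10.9 kcal/mol, a gap of 1.3 kcal/mol with the bromo member as the lower.

The fluoro member's barrier stands at 19.1 kcal/mol and the bromo member's at 17.8 kcal/mol at ωB97M-V/def2-TZVP; between the two lies a gap of 1.3 kcal/mol, the bromo member being the lower.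

From B3LYP-D3(BJ)/def2-SVP to ωB97M-V/def2-TZVP the fluoro member's barrier moves by +6.9 kcal/mol and the bromo member's by +6.9 kcal/mol: taken as the bromo member's barrier less the fluoro member's, the gap is -1.3 kcal/mol before the change and after, no move to the tenth.

With 3,504 pairs of 3,747 reactions of this class counted, by size, the median move is 6.8 kcal/mol for a barrier and 0.4 kcal/mol for a gap, and eight gaps of ten move by 0.8 kcal/mol or less; 2,050 of the pairs have a gap that is called at B3LYP-D3(BJ)/def2-SVP: at ωB97M-V/def2-TZVP the order is kept in 1,708 of these, turned round in 3 and too close to call in 339; this pair is among those counted.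

For a further pair of this class, the gap at ωB97M-V/def2-TZVP is estimated as the gap at B3LYP-D3(BJ)/def2-SVP, plus or minus 0.8 kcal/mol in eight cases of ten; the barriers themselves move at least twice as far: 6.8 kcal/mol in the median against 0.4 kcal/mol; the 0.8 kcal/mol comes from the spread of the gaps' moves and holds nothing of the error of either level.

This pair's own move of the gap, 0.0 kcal/mol, lies within the 0.8 kcal/mol of eight in ten; the bromo member has the lower barrier at B3LYP-D3(BJ)/def2-SVP and at ωB97M-V/def2-TZVP alike: the order holds.

How often such an estimate holds was counted on some computed cases of the class; for further cases it may hold less often.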